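`C[N-:1][N+:5]#[C:4]C1CC1.C[N:7]=[CH2:9]`

Ring first: five reacting atoms, N1, N5, C4, N7 and C9, make up the ring of the transition state. Note to self, always start from the drawing: `C[N-:1][N+:5]#[C:4]C1CC1.C[N:7]=[CH2:9]>>C[N:1]1[N:5]=[C:4](C2CC2)[N:7](C)[CH2:9]1`.

As drawn, from left to right, this step is a 1,3-dipolar cycloaddition of a nitrile imine to an imine.

Reading the left side: N1 carries a methyl group and the formal negative charge, N5 carries the formal positive charge and stands between N1 and C4, and C4 carries the cyclopropyl group. In the partner, N7 carries a methyl group and C9 is the methylene end of the double bond. Two bonds form, C4-N7 and N1-C9. N7-C9 drops to a single bond. C4-N5 is drawn triple on the left and double on the right. The product is a five-membered ring of three nitrogens and two carbons, with the cyclopropyl group on C4.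

Open questions for this one saddle point: how high is the barrier, and how many different numbers can carry that name? Which way does each change in the kind of energy move it? And where does the step end?

First the reference point: unless something else is named, barriers are counted from the separated molecules and given in electronic energy, in the gas phase, at ωB97M-V/def2-TZVP//B3LYP-D3(BJ)/def2-SVP.

The calculation puts the bare climb at a barrier of 4.8 kcal/mol at ωB97M-V/def2-TZVP//B3LYP-D3(BJ)/def2-SVP in the gas phase, in electronic energy, above the separated molecules. Zero-point energy goes in next, and the computed climb becomes a barrier of 6.1 kcal/mol at ωB97M-V/def2-TZVP//B3LYP-D3(BJ)/def2-SVP in the gas phase, in electronic energy with zero-point energy, above the separated molecules. The next rung is a barrier of 5.5 kcal/mol at ωB97M-V/def2-TZVP//B3LYP-D3(BJ)/def2-SVP in the gas phase, in enthalpy, above the separated molecules.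

The free energy of activation is the free energy of the transition state minus that of the reactants, and it is the quantity that enters the rate constant in transition state theory.

For this saddle point the calculation has a barrier of 18.6 kcal/mol at ωB97M-V/def2-TZVP//B3LYP-D3(BJ)/def2-SVP in the gas phase, in free energy (harmonic, 1 atm), above the separated molecules. Seen as a shift, the barrier, counted from the separated molecules, rises by 13.8 kcal/mol when free energy (harmonic, 1 atm) takes the place of electronic energy at B3LYP-D3(BJ)/def2-SVP in the gas phase. Changing the treatment of the low modes brings us to a barrier of 18.7 kcal/mol at ωB97M-V/def2-TZVP//B3LYP-D3(BJ)/def2-SVP in the gas phase, in free energy (low modes after Grimme, 1 atm), above the separated molecules. Then the standard state changes, and the harmonic route shows a barrier of 16.7 kcal/mol at ωB97M-V/def2-TZVP//B3LYP-D3(BJ)/def2-SVP in the gas phase, in free energy (harmonic, 1 M), above the separated molecules. The low-mode route on that standard state shows a barrier of 16.8 kcal/mol at ωB97M-V/def2-TZVP//B3LYP-D3(BJ)/def2-SVP in the gas phase, in free energy (low modes after Grimme, 1 M), above the separated molecules.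

Last, where the step leads. The path ends at a reaction energy of -56.0 kcal/mol at B3LYP-D3(BJ)/def2-SVP in the gas phase, in electronic energy, between the minima at the two ends of the path. The step comes out at a reaction energy of -62.5 kcal/mol at ωB97M-V/def2-TZVP//B3LYP-D3(BJ)/def2-SVP in the gas phase, in electronic energy, between the minima at the two ends of the path.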